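Which of the two ring closures open to `C#[N+][N-]c1ccccc1` and `C#CCC` has the smaller barrier, and how do their two transition states compare?

Both paths start from these same two molecules and differ in which end of one meets which end of the other. In `c1ccc([N-:7][N+:1]#[CH:4])cc1` the phenyl ring stands on N7, which carries the formal negative charge. N7 is bonded to N1, which carries the formal positive charge, and N1 is joined by a triple bond to C4, a carbon bearing one hydrogen. In `CC[C:6]#[CH:2]` a triple bond joins C6, which bears the ethyl group, to C2, which bears a hydrogen.

On the substituted carbon at nitrogen path, drawn as `c1ccc([N-:7][N+:1]#[CH:4])cc1.CC[C:6]#[CH:2]>>CC[c:6]1[n:7](-c2ccccc2)[n:1][cH:4][cH:2]1`, C4-C2 forms and N7-C6 forms. Going round the new ring one meets N7, N1, C4, C2 and C6, and C6 is a direct neighbour of N7. On the substituted carbon at carbon path, drawn as `c1ccc([N-:7][N+:1]#[CH:4])cc1.CC[C:6]#[CH:2]>>CC[c:6]1[cH:4][n:1][n:7](-c2ccccc2)[cH:2]1`, C4-C6 forms and N7-C2 forms. Going round this ring one meets N7, N1, C4, C6 and C2, and C2 stands between C6 and N7. Each path makes two bonds and closes a five-membered ring, and both triple bonds, C4-N1 and C2-C6, end up as ring bonds of the product. The two products differ in the place of the ethyl group on that ring. At each transition state the reacting atoms form a ring of five atoms.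

Three questions are open. How far have the new bonds come at each transition state? How high is each barrier? Which path shows the smaller one?

The progress of a bond is read from its bond order. By bond order is meant the Wiberg bond order in the IAO basis, by charge the IAO charge, at B3LYP-D3(BJ)/def2-SVP. Take the substituted carbon at nitrogen path: C4-C2 has covered 18% of the way to its product bond order at the transition state of the substituted carbon at nitrogen path, and N7-C6 has covered 11% of the way to its product bond order. Turning to the substituted carbon at carbon path, C4-C6 has covered 18% of the way to its product bond order at the transition state of the substituted carbon at carbon path, and N7-C2 has covered 14% of the way to its product bond order. For the pair of bonds on this path, C4-C6 and N7-C2 are about equally far along at the transition state of the substituted carbon at carbon path.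

The next question is the height of each barrier. Unless something else is named, barriers are counted from the separated molecules and given in electronic energy, in the gas phase, at ωB97M-V/def2-TZVP//B3LYP-D3(BJ)/def2-SVP. Setting the two paths side by side, going from the substituted carbon at carbon path to the substituted carbon at nitrogen path lowers the barrier in electronic energy above the separated molecules at ωB97M-V/def2-TZVP//B3LYP-D3(BJ)/def2-SVP in the gas phase by 1.7 kcal/mol, from 9.9 kcal/mol to 8.2 kcal/mol. With both barriers in place, the substituted carbon at nitrogen path is favoured over the substituted carbon at carbon path, of the paths computed.

What then sets the two transition states apart? Where does each one stand on the way from the molecules to the ring? For that position, the transition state is early in both paths.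

Does the place of the ethyl group on the ring change the overall energy of the reaction? For the two products, the reaction energy in electronic energy between the separate, relaxed molecules of the two sides at ωB97M-V/def2-TZVP//B3LYP-D3(BJ)/def2-SVP in the gas phase on the substituted carbon at carbon path, -108.2 kcal/mol, and that on the substituted carbon at nitrogen path, -108.9 kcal/mol, are about the same.

What of the charges on the atoms of the new ring? Here the two paths are about the same in the charge on C4 and the charge on N7, all at the transition state. The two alkyne carbons remain to be compared, C2 with its hydrogen and C6 with its ethyl group. The optimised structure on the substituted carbon at nitrogen path has C2 with a charge of -0.25 e at the transition state of the substituted carbon at nitrogen path and C6 with a charge of -0.01 e. The substituted carbon at carbon path has C2 with a charge of -0.22 e at the transition state of the substituted carbon at carbon path and C6 with a charge of -0.04 e.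

One last comparison of the barriers remains. The barrier in electronic energy above the separated molecules at B3LYP-D3(BJ)/def2-SVP in the gas phase on the substituted carbon at carbon path, 6.5 kcal/mol, is higher than that on the substituted carbon at nitrogen path, 4.5 kcal/mol.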